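Let us begin with what sits on the reacting atoms in `F/[CH:2]=[CH:1]/[CH:5]=[CH2:3].CC(=O)OC[CH:4]=[O:7]>>CC(=O)OC[C@H:4]1[C@H:2](F)[CH:1]=[CH:5][CH2:3][O:7]1`. Fluorine sits on C2, one end of the four-carbon chain C2, C1, C5, C3, and the other end, C3, is a bare methylene. The acetoxymethyl group sits on C4, the aldehyde carbon, which is double-bonded to O7. We draw two new bonds, C2-C4 and C3-O7, and a ring closes. C4-O7 drops to a single bond, C2-C1 and C5-C3 each drop to a single bond, and C1-C5 rises to a double bond. The step drawn here, read from left to right, is a hetero-Diels-Alder reaction of a diene with a heterodienophile. The path we follow is the exo one.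

How high should this climb be? The forecaster reasoned that a carbonyl group should be a poorer dienophile than an alkene. It reasoned that the fluorine on C2 should lower the diene's donor ability toward C4. The forecaster judged that the ester group should activate the carbonyl only mildly. The forecaster concluded that the barrier should exceed that of a simple diene and alkene. The forecaster expected a reaction that releases energy, though less than an all-carbon case. It reasoned that the carbonyl pi bond is strong and that the diene loses conjugation.

Before any figure goes on the board, we settle the terms: unless something else is named, an energy here is an electronic energy at ωB97M-V/def2-TZVP on geometries from B3LYP-D3(BJ)/def2-SVP in the gas phase and a barrier is counted from the separated molecules. Our first figure is a barrier of 26.1 kcal/mol above the separated molecules, in electronic energy at ωB97M-V/def2-TZVP//B3LYP-D3(BJ)/def2-SVP in the gas phase. The blind forecast of 28.0 kcal/mol for the barrier in electronic energy above the separated molecules at ωB97M-V/def2-TZVP//B3LYP-D3(BJ)/def2-SVP in the gas phase turned out 1.9 kcal/mol too high, which counts as a hit.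

Now we walk through the kinds of energy. With zero-point energy included, we write a barrier of 28.3 kcal/mol above the separated molecules, in electronic energy with zero-point energy at ωB97M-V/def2-TZVP//B3LYP-D3(BJ)/def2-SVP in the gas phase. Enthalpy is next, with a barrier of 27.2 kcal/mol above the separated molecules, in enthalpy at ωB97M-V/def2-TZVP//B3LYP-D3(BJ)/def2-SVP in the gas phase. Free energy follows, and the harmonic treatment gives a barrier of 42.2 kcal/mol above the separated molecules, in free energy (harmonic, 1 atm) at ωB97M-V/def2-TZVP//B3LYP-D3(BJ)/def2-SVP in the gas phase. The treatment of low modes after Grimme gives each vibration an entropy between that of a harmonic oscillator and that of a free rotor, closer to the rotor the softer the vibration, while zero-point energy and enthalpy stay harmonic. With that treatment we have a barrier of 42.5 kcal/mol above the separated molecules, in free energy (low modes after Grimme, 1 atm) at ωB97M-V/def2-TZVP//B3LYP-D3(BJ)/def2-SVP in the gas phase. At the other standard state we write a barrier of 40.3 kcal/mol above the separated molecules, in free energy (harmonic, 1 M) at ωB97M-V/def2-TZVP//B3LYP-D3(BJ)/def2-SVP in the gas phase.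

Next we keep the geometries and swap the method: one set of structures, the saddle point and the minima on both sides as optimised at B3LYP-D3(BJ)/def2-SVP, gives a barrier in electronic energy above the separated molecules in the gas phase of 19.1 kcal/mol at B3LYP-D3(BJ)/def2-SVP, 24.3 kcal/mol at M06-2X/6-311+G(d,p), 20.9 kcal/mol at M06-2X/6-31G(d), 21.7 kcal/mol at PBE0-D3(BJ)/def2-TZVP and 26.1 kcal/mol at ωB97M-V/def2-TZVP. Against the geometry's own level, from B3LYP-D3(BJ)/def2-SVP to M06-2X/6-311+G(d,p)//B3LYP-D3(BJ)/def2-SVP the barrier, counted from the separated molecules, rises by 5.2 kcal/mol; both barriers are in electronic energy in the gas phase.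

Last we put a medium around the molecules. Going from the gas phase to a conductor-like polarizable continuum model of toluene at B3LYP-D3(BJ)/def2-SVP, in electronic energy, raises the barrier, counted from the separated molecules, by 1.5 kcal/mol. For the other medium, going from the gas phase to a conductor-like polarizable continuum model of acetonitrile at B3LYP-D3(BJ)/def2-SVP, in electronic energy, raises the barrier, counted from the separated molecules, by 2.8 kcal/mol.

Where does the step lead? The path closes with a reaction energy that comes to -26.6 kcal/mol between the minima at the two ends of the path, in electronic energy at ωB97M-V/def2-TZVP//B3LYP-D3(BJ)/def2-SVP in the gas phase. The two sides show a reaction energy that comes to -28.9 kcal/mol between the separate, relaxed molecules of the two sides, in electronic energy at ωB97M-V/def2-TZVP//B3LYP-D3(BJ)/def2-SVP in the gas phase. The blind forecast of -22.0 kcal/mol for the reaction energy in electronic energy between the separate, relaxed molecules of the two sides at ωB97M-V/def2-TZVP//B3LYP-D3(BJ)/def2-SVP in the gas phase turned out 6.9 kcal/mol too high.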